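Start at the reactant end of the path and trust nothing but the drawing: `Fc1c(F)c(F)c([N:3]=[N+:5]=[N-:4])c(F)c1F.CO[C:8]#[CH:1]>>CO[c:8]1[n:4][n:5][n:3](-c2c(F)c(F)c(F)c(F)c2F)[cH:1]1`. Go through it atom by atom. The azide on the left is a chain of three nitrogens. N3 carries a benzene ring with five fluorines, N5 stands in the middle with a formal plus charge, and N4 stands at the end with a formal minus charge. The alkyne has two carbons joined by a triple bond: C8 carries the methoxy group and C1 carries a hydrogen. At this end of the path the azide and the alkyne share no bond. The right side holds a five-membered ring of three nitrogens and two carbons, and the benzene ring with its fluorines stays on a ring nitrogen. Check the connections there: N3 is bonded to C1, and N4 is bonded to C8. So N3-C1 forms and N4-C8 forms, and these are the two new bonds. C1-C8 is a triple bond on the left and a ring bond on the right. N5-N4 also stands in the ring on the right.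

The step drawn here, read from left to right, is a 1,3-dipolar cycloaddition of an azide to an alkyne.

Every figure needs its terms stated: unless something else is named, barriers are counted from the complex of the two partners and given in electronic energy, in the gas phase, at B3LYP-D3(BJ)/def2-SVP. The bonds need the same care: the bond orders are of Wiberg's kind, in the IAO basis. The path runs in one stage.

Now the atoms themselves. Look at N3 and C1, and at N4 and C8: how far apart do they stand on the climb? At 25% of the stretch of the path in which the bonds change, the electronic energy at B3LYP-D3(BJ)/def2-SVP in the gas phase is 19.2 kcal/mol above the complex of the two partners, with N3-C1 at 2.29 Å (bond order 0.20), N4-C8 at 2.26 Å (0.23).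

How high is the barrier that a sceptic has to accept? The calculation gives a barrier of 19.5 kcal/mol in electronic energy above the complex of the two partners at B3LYP-D3(BJ)/def2-SVP in the gas phase. Beside it stands a barrier of 25.2 kcal/mol in electronic energy above the complex of the two partners at ωB97M-V/def2-TZVP//B3LYP-D3(BJ)/def2-SVP in the gas phase.

Where on the path does the transition state lie? The transition state lies at 30% of the stretch of the path in which the bonds change. How far have the two forming bonds changed there? The two forming bonds have made 21% of their change in bond order at the transition state, on average: by that measure (under 40% early, over 60% late) it is early; where it lies on the way, in per cent of the stretch, is another measure.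

Turn back to N3-C1 and N4-C8: what lengths and bond orders do they reach at a point past the transition state? At 76% of the stretch of the path in which the bonds change, the electronic energy at B3LYP-D3(BJ)/def2-SVP in the gas phase is 19.4 kcal/mol below the complex of the two partners, with N3-C1 at 1.80 Å (bond order 0.85), N4-C8 at 1.54 Å (1.02).

Caution: the point at 76% of that stretch is not the path's end: its energy stands 51.6 kcal/mol above the minimum at the product end of the path. The whole step carries a -71.0 kcal/mol reaction energy in electronic energy between the minima at the two ends of the path at B3LYP-D3(BJ)/def2-SVP in the gas phase.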